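`O=[C:9]([N:8]=[N+:7]=[N-:3])[C:4]1(c2ccccn2)CC1`

Let us start with what stands on the board. The carbonyl carbon C9 carries its oxygen and has two further neighbours: C4, and N8, which opens the chain of three nitrogens N8, N7 and N3. The chain bears formal charges as drawn, plus on the middle atom N7 and minus on the terminal atom N3. C4 carries no hydrogen. Its four neighbours are C9, two methylene carbons, and the carbon of the pyridine ring that stands next to the ring nitrogen. The molecule holds a three-membered ring. C4 and those two methylene carbons make up that ring.

Written out with labels, the step is `O=[C:9]([N:8]=[N+:7]=[N-:3])[C:4]1(c2ccccn2)CC1>>[N:3]#[N:7].O=[C:9]=[N:8][C:4]1(c2ccccn2)CC1`. As drawn, from left to right, this step is a Curtius rearrangement.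

Comparing the two sides, we can read off the bonds. On the right, C4 is bound to N8 and no longer to C9, so C4-N8 forms and C4-C9 breaks. N8-N7 breaks as well. On the left N7 sits between N8 and N3; on the right N3 is its only neighbour, N7-N3 has risen from a double to a triple bond, and the pair stands apart as a molecule of nitrogen. C9-N8 rises to a double bond, and C9 on the right carries double bonds to its oxygen and to N8. Both rings stand unchanged on the two sides.

Three questions are open on the board. How high is the barrier? Where along the path does its top lie? And do the bonds change together, or one after the other?

For everything below, energies are given in electronic energy at B3LYP-D3(BJ)/def2-SVP in the gas phase, unless something else is named, and a barrier is counted from the minimum at the reactant end of the path. Likewise, charges are IAO charges and bond orders are Wiberg bond orders in the IAO basis.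

We take the height to begin with. For this step the calculation finds a barrier in electronic energy above the minimum at the reactant end of the path at B3LYP-D3(BJ)/def2-SVP in the gas phase that comes to 38.5 kcal/mol. Beside it stands a barrier in electronic energy above the minimum at the reactant end of the path at ωB97M-V/def2-TZVP//B3LYP-D3(BJ)/def2-SVP in the gas phase that comes to 29.7 kcal/mol.

Where does that top lie? The transition state lies at 24% of the stretch of the path in which the bonds change, and judged by how far the bond changes have come, the transition state is early.

Next we look at the atoms themselves: N8, with its partners C4 and N7, and C4, with its partner C9. In the calculation, at 25% of the stretch of the path in which the bonds change the electronic energy at B3LYP-D3(BJ)/def2-SVP in the gas phase is 38.4 kcal/mol above the minimum at the reactant end of the path, with C4-N8 at 2.13 Å (bond order 0.18), C4-C9 at 1.57 Å (0.79), N8-N7 at 1.81 Å (0.46).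

That brings us back to the question of sequence. Which bond moves ahead of which? Along the path C4-N8 lags behind N8-N7, and along the path N8-N7 changes before C4-C9.

Now we move to the other edge of the stretch. What is left between N8 and N7, and between C4 and C9, what has become of the contact between C4 and N8, and where does the energy stand at that point? The calculation has it that at 100% of the stretch of the path in which the bonds change the electronic energy at B3LYP-D3(BJ)/def2-SVP in the gas phase is 26.6 kcal/mol below the minimum at the reactant end of the path, with C4-N8 at 1.47 Å (bond order 0.90), C4-C9 at 2.13 Å (0.05), N8-N7 at 2.73 Å (0.01). At 100% of that stretch the path is not yet at its end: the energy there lies 18.3 kcal/mol above the minimum at the product end of the path. The whole step carries a reaction energy of -44.9 kcal/mol in electronic energy between the minima at the two ends of the path at B3LYP-D3(BJ)/def2-SVP in the gas phase. This step's reaction energy is better taken from ωB97M-V/def2-TZVP, which on the same geometries gives -53.0 kcal/mol.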